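`C[C@H:1]([CH2:9]CCC#N)[N+:3](C)(C)[O-:4]`

Of H9-O4, H9-C9 and C1-N3, which bonds have to be made and which broken in `C[C@H:1]([CH2:9]CCC#N)[N+:3](C)(C)[O-:4]>>C/[CH:1]=[CH:9]\CCC#N.C[N:3](C)[OH:4]`?

The step drawn here, read from left to right, is a Cope elimination.

One bond is made, H9-O4, and two are broken, H9-C9 and C1-N3. Start with the reactant, `C[C@H:1]([CH2:9]CCC#N)[N+:3](C)(C)[O-:4]`, an amine oxide. N3 bears two methyl groups, O4 and C1, and it carries a formal positive charge, while O4 carries a formal negative charge. C1 is a stereocentre, with a methyl group, a hydrogen, N3 and C9 around it. C9 is a methylene carbon, and from it runs a chain of two further methylene groups that ends in the cyano group. The hydrogen that passes is H9, one of the two on C9, and it ends up on O4. Two neutral molecules stand on the right. One is `C[N:3](C)[OH:4]`, where N3 bears the two methyl groups and O4, and O4 bears the former H9. The other is the nitrile `C/[CH:1]=[CH:9]\CCC#N`, where C9-C1 rises to a double bond, and the methyl group on C1 and the chain on C9 stand cis to each other, as drawn.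

Nothing was optimised in a solvent model: the gas-phase geometries are kept, and the energy in such a model is computed on them as they are; the level is B3LYP-D3(BJ)/def2-SVP throughout, and the kind of energy is electronic; barriers are heights above the reactant at its lowest located minimum.

This step's barrier is 16.2 kcal/mol in the gas phase and 20.1 kcal/mol in a conductor-like polarizable continuum model of toluene; the shift with the change of medium is +3.9 kcal/mol.

Across the 86 steps counted in this class, the median shift of the barrier is +2.4 kcal/mol; eight of ten lie between +1.5 kcal/mol and +3.0 kcal/mol; this step, itself counted, lies above that span.

Should a further step of the class come up, its barrier in the gas phase plus 2.4 kcal/mol stands for the one in the conductor-like model of toluene, in most cases within 0.9 kcal/mol (so far does the span reach from its median); such a margin leaves the continuum model's own error aside.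

Worked through for this step, 16.2 kcal/mol plus 2.4 kcal/mol equals 18.6 kcal/mol, while the conductor-like model of toluene gives 20.1 kcal/mol; the two lie 1.5 kcal/mol apart, outside the margin; without the 2.4 kcal/mol of the rule the gap is 3.9 kcal/mol.

How often such an estimate holds was counted on some computed cases of the class; for further cases it may hold less often.

This step's gas-phase barrier is better taken from ωB97M-V/def2-TZVP, which on the same geometries gives 27.1 kcal/mol.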